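How high is the barrier when these two ketenes combine, and what exactly is that number counted from?

Look at the drawing first: `C[C:5](Cl)=[C:4]=O.FC(F)(F)C=[C:9]=[O:2]>>C[C@@:5]1(Cl)[C:4](=O)[O:2]/[C:9]1=C\C(F)(F)F`. A methyl group and a chlorine sit on C5, which is double-bonded to C4, and C4 also carries a carbonyl oxygen. In the other ketene, C9 is double-bonded to O2, and the trifluoromethyl group sits on the carbon next to C9. As drawn, from left to right, this step is a [2+2] cycloaddition of two ketenes to a 4-alkylidene beta-lactone (the diketene type). Two bonds form, C5-C9 and C4-O2. C5-C4 drops to a single bond, and C9-O2 drops to a single bond. The product holds a four-membered ring.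

The forecaster reasoned that the trifluoromethyl group would stabilise negative charge developing on one fragment and lower the barrier. The forecaster expected distortion of both ketenes and lost entropy to push the barrier back up. The forecaster reasoned that trading two pi bonds for two sigma bonds should be strongly favourable. It expected the four-membered lactone ring and the lost cumulene conjugation to eat into that gain.

Now for the energies: energies are given in electronic energy at ωB97M-V/def2-TZVP//B3LYP-D3(BJ)/def2-SVP in the gas phase, unless something else is named, and a barrier is counted from the separated molecules. The saddle point of this step comes with a barrier of 14.8 kcal/mol in electronic energy above the separated molecules at ωB97M-V/def2-TZVP//B3LYP-D3(BJ)/def2-SVP in the gas phase. The blind forecast of 27.0 kcal/mol for the barrier in electronic energy above the separated molecules at ωB97M-V/def2-TZVP//B3LYP-D3(BJ)/def2-SVP in the gas phase was 12.2 kcal/mol too high.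

There is a second way to count this climb. The same saddle point also carries a barrier of 18.5 kcal/mol in electronic energy above the complex of the two partners at ωB97M-V/def2-TZVP//B3LYP-D3(BJ)/def2-SVP in the gas phase. The level that optimised the geometries has its own gap between these two zeros. Counted from the complex of the two partners the barrier in electronic energy at B3LYP-D3(BJ)/def2-SVP in the gas phase is 5.9 kcal/mol higher than counted from the separated molecules. Keep basis-set superposition in mind: with a double-zeta basis, partners that sit close use each other's basis functions, so the complex and the saddle point both come out a few kcal/mol too low relative to the separated molecules.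

Now keep the geometries fixed and change the level. The barrier in electronic energy above the separated molecules in the gas phase, always with the saddle point and the minima on both sides as optimised at B3LYP-D3(BJ)/def2-SVP, comes to 12.5 kcal/mol at B3LYP-D3(BJ)/def2-SVP, 15.1 kcal/mol at B3LYP-D3(BJ)/def2-TZVP, 15.8 kcal/mol at M06-2X/def2-TZVP, 15.5 kcal/mol at ωB97X-D/6-311+G(d,p) and 14.8 kcal/mol at ωB97M-V/def2-TZVP. Take the shifts one at a time. First, set against B3LYP-D3(BJ)/def2-SVP, B3LYP-D3(BJ)/def2-TZVP//B3LYP-D3(BJ)/def2-SVP raises the barrier, counted from the separated molecules, by 2.6 kcal/mol, both in electronic energy in the gas phase. Next, set against B3LYP-D3(BJ)/def2-SVP, M06-2X/def2-TZVP//B3LYP-D3(BJ)/def2-SVP raises the barrier, counted from the separated molecules, by 3.4 kcal/mol, both in electronic energy in the gas phase. Lastly, set against B3LYP-D3(BJ)/def2-SVP, ωB97X-D/6-311+G(d,p)//B3LYP-D3(BJ)/def2-SVP raises the barrier, counted from the separated molecules, by 3.0 kcal/mol, both in electronic energy in the gas phase.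

That leaves the question of where the step leads. The path ends with a reaction energy of -28.6 kcal/mol in electronic energy between the minima at the two ends of the path at ωB97M-V/def2-TZVP//B3LYP-D3(BJ)/def2-SVP in the gas phase. The calculation also reports a reaction energy of -26.1 kcal/mol in electronic energy between the minima at the two ends of the path at B3LYP-D3(BJ)/def2-SVP in the gas phase. The two sides show a reaction energy of -32.3 kcal/mol in electronic energy between the separate, relaxed molecules of the two sides at ωB97M-V/def2-TZVP//B3LYP-D3(BJ)/def2-SVP in the gas phase. The blind forecast of -28.0 kcal/mol for the reaction energy in electronic energy between the separate, relaxed molecules of the two sides at ωB97M-V/def2-TZVP//B3LYP-D3(BJ)/def2-SVP in the gas phase was 4.3 kcal/mol too high.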